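A: We begin at the reactant end of the path, with `[OH+]=C([CH:7]=[CH2:5])/[CH:1]=[CH:8]/C1CC1`. The unlabelled carbon in the middle is double-bonded to an oxygen that carries a hydrogen and the formal positive charge, and it holds two arms.

B: What stands on each arm?

A: On one side stands C7, double-bonded to C5, a terminal methylene carbon. On the other side stands C1, double-bonded to C8, and C8 bears a cyclopropyl ring.

B: So the two ends of the chain are C5 and C8. What do they become?

A: At the product end stands `OC1=[CH:1][C@@H:8](C2CC2)[CH2:5][CH+:7]1`. Its new ring has five members. The ring atoms are the carbon with the hydroxyl group, C1, C8, C5 and C7. As drawn, C1 is double-bonded to the hydroxyl carbon, the positive charge sits on C7, and the cyclopropyl ring is still on C8.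

B: Then which bonds change?

A: C5-C8 forms and closes the ring. C5-C7 drops to a single bond, and C1-C8 drops to a single bond. As drawn, the carbon-oxygen bond also drops to a single bond, and the bond from the hydroxyl carbon to C1 rises to a double bond.

B: Five bonds change, then. What is open? How high is the climb from one end to the other? Where on the path does the transition state lie? Does the path run in one go, or does it pass through stages?

A: We follow the path from the reactant end and take those questions as they come. The terms come now. Unless something else is named, an energy here is an electronic energy at B3LYP-D3(BJ)/def2-SVP in the gas phase, and a barrier is counted from the minimum at the reactant end of the path. Also, by bond order is meant the Wiberg bond order in the IAO basis.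

B: Then give me a point near the start of the stretch in which the bonds change. Where do C5 and C8 stand there, and what is the energy?

A: At 4% of the stretch of the path in which the bonds change the electronic energy at B3LYP-D3(BJ)/def2-SVP in the gas phase is 10.1 kcal/mol above the minimum at the reactant end of the path, with C5-C8 at 2.62 Å (bond order 0.08).

B: Next I want the top of the climb. How high does it stand?

A: The calculation finds a barrier of 24.0 kcal/mol in electronic energy above the minimum at the reactant end of the path at B3LYP-D3(BJ)/def2-SVP in the gas phase. Right beside it, the same climb comes out as a barrier of 21.7 kcal/mol in electronic energy above the minimum at the reactant end of the path at ωB97M-V/def2-TZVP//B3LYP-D3(BJ)/def2-SVP in the gas phase.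

B: Where on the path does that top sit?

A: The transition state comes at 61% of the stretch of the path in which the bonds change, and judged by how far the bond changes have come, the transition state is central.

B: Now the other side of the saddle point. Which atoms do we look at there?

A: We stay with C5 and C8 and go to the product side of the stretch: at 98% of the stretch of the path in which the bonds change the electronic energy at B3LYP-D3(BJ)/def2-SVP in the gas phase is 14.9 kcal/mol above the minimum at the reactant end of the path, with C5-C8 at 1.57 Å (bond order 0.93).

B: One question remains. Does the path split into parts between its two ends?

A: The path has a single stage.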